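Let us start with what stands on the board. The reactant `C=COC/C=C\c1ccoc1` is an allyl vinyl ether, and with labels it is `c1cc(/[CH:9]=[CH:4]\[CH2:1][O:3][CH:5]=[CH2:2])co1`. The oxygen O3 links the methylene carbon C1 on one side and the vinyl carbon C5 on the other. C5 is doubly bonded to the terminal methylene C2. On the allyl side, C1 is joined to C4, and C4 is doubly bonded to C9. C9 carries the furyl ring, a ring of five atoms with one oxygen. In the product `c1cc([C@H:9]([CH2:2][CH:5]=[O:3])[CH:4]=[CH2:1])co1`, C9 has four single bonds and is a stereocentre, still holding the furyl group.

Now the bookkeeping. C2-C9 forms. O3-C1 breaks. C5-O3 rises to a double bond, giving the aldehyde. C1-C4 rises to a double bond, giving the terminal vinyl group. C2-C5 drops to a single bond, and C4-C9 drops to a single bond as well. The reacting atoms form a ring of six atoms at the transition state, and the shape followed here is the boat.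

What would one say from the structures alone? The forecaster reasoned that a boat should cost extra energy against a chair. It reasoned that the furyl group would give up part of its conjugation with the C4-C9 double bond on the way up, and that this should add to the barrier. The forecaster thought that the furyl ring could also stabilise radical or cationic character at C9. It argued that transition states of this kind would have the carbon-oxygen bond stretched while the new carbon-carbon bond is still long. The forecaster concluded that O3-C1 should change before C2-C9. It pictured a transition state that would sit midway between the two ends. It expected a single passage with no intermediate.

Now we walk the path, and we need our conventions: unless something else is named, an energy here is an electronic energy at B3LYP-D3(BJ)/def2-SVP in the gas phase, and a barrier is counted from the minimum at the reactant end of the path. One more convention: by bond order is meant the Wiberg bond order in the IAO basis, by charge the IAO charge.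

We look at the two sigma bonds on the way up, where at 27% of the stretch of the path in which the bonds change the electronic energy at B3LYP-D3(BJ)/def2-SVP in the gas phase is 31.1 kcal/mol above the minimum at the reactant end of the path, with C2-C9 at 2.65 Å (bond order 0.13), O3-C1 at 1.87 Å (0.53). Where is the top? The transition state lies at 40% of the stretch of the path in which the bonds change. At that top, at the transition state, C2-C9 is less advanced than O3-C1. The climb to it comes out as a barrier in electronic energy above the minimum at the reactant end of the path at B3LYP-D3(BJ)/def2-SVP in the gas phase that comes to 33.1 kcal/mol. On the same geometries, the second method yields a barrier in electronic energy above the minimum at the reactant end of the path at ωB97M-V/def2-TZVP//B3LYP-D3(BJ)/def2-SVP in the gas phase that comes to 39.9 kcal/mol. On the height of the climb, the blind forecast of 31.0 kcal/mol for the barrier in electronic energy above the minimum at the reactant end of the path at B3LYP-D3(BJ)/def2-SVP in the gas phase was 2.1 kcal/mol too low.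

What remains is the far side, with our eyes on the same two bonds. At the product end of the stretch, at 100% of the stretch of the path in which the bonds change the electronic energy at B3LYP-D3(BJ)/def2-SVP in the gas phase is 4.7 kcal/mol above the minimum at the reactant end of the path, with C2-C9 at 1.68 Å (bond order 0.89), O3-C1 at 2.55 Å (0.02).

Do the two bonds go together or one after the other? O3-C1 is half changed at 31% of the stretch of the path in which the bonds change, and C2-C9 is half changed at 60% of that stretch. Turning to the sequence: the blind forecast that O3-C1 would change before C2-C9 along the path holds: along the path C2-C9 lags behind O3-C1. The forecast that the transition state would be central holds: judged by how far the bond changes have come, the transition state is central. As to the number of stages, the forecast that the path would run in one stage holds: along the path the bonds change in one stage.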